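`C[C:3](=[O:6])[C:8](c1ncco1)=[C:4]=[O:7].C[CH:10]=[O:2]>>C[C:3]1=[C:8](c2ncco2)[C:4](=[O:7])[O:2][C@H:10](C)[O:6]1`

`C[C:3](=[O:6])[C:8](c1ncco1)=[C:4]=[O:7].[CH2:10]=[O:2]>>C[C:3]1=[C:8](c2ncco2)[C:4](=[O:7])[O:2][CH2:10][O:6]1`

The pair shown is made of two reactions of a single class: each time, from left to right as drawn, a [4+2] cycloaddition of an alpha-oxoketene with a carbonyl compound to a 1,3-dioxin-4-one.

One change between the two: C10 carries a methyl group and a hydrogen in the methyl member, two hydrogens in the hydrogen member. Left-hand side of each reaction: two separate molecules. One is the alpha-oxoketene, identical in both members, with the ketone carbon C3 bearing O6, then C8, then the ketene carbon C4 bearing O7. The other is the carbonyl compound, with C10 doubly bonded to O2: acetaldehyde in the methyl member, formaldehyde in the hydrogen member. Right-hand side of each: one molecule, a six-membered ring running C3, C8, C4, O2, C10, O6. Two bonds are new on the right, O6-C10 and C4-O2. C10-O2 drops to a single bond. O6-C3 drops to a single bond as well, and so does C8-C4. C3-C8 rises to a double bond. The changed group sits directly on C10, an atom whose bonds change, on both sides: on the left on the carbonyl carbon, on the right on the ring carbon between O2 and O6. In the methyl member, C10 on the right is drawn as a stereocentre.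

The structures of reactants and products were optimised once, at B3LYP-D3(BJ)/def2-SVP, and both levels use them; reaction energies are ranked with their signs, the more negative being the lower, and not ranked at 1.0 kcal/mol or less apart; right-hand side less left-hand side, taken between the separate, relaxed molecules of the two sides: that is either member's reaction energy; the four reaction energies are electronic energies, computed for the gas phase.

At B3LYP/def2-SVP, -29.5 kcal/mol is computed as the reaction energy of the methyl member, -32.6 kcal/mol as that of the hydrogen member, so that the hydrogen member lies 3.1 kcal/mol lower.

The reaction energies at B3LYP-D3(BJ)/def2-SVP are -34.6 kcal/mol (the methyl member) and -36.9 kcal/mol (the hydrogen member); the hydrogen member's reaction energy is the lower of the two, by 2.3 kcal/mol.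

On paper, the hydrogen member's reaction forwards and the methyl member's backwards add up to an exchange, whose energy is the hydrogen member's reaction energy less the methyl member's.

The shifts from B3LYP/def2-SVP to B3LYP-D3(BJ)/def2-SVP are -5.1 kcal/mol (the methyl member) and -4.3 kcal/mol (the hydrogen member); the difference between the two changes by 0.8 kcal/mol, from -3.1 kcal/mol to -2.3 kcal/mol.

The count for this class covers 828 pairs built from 470 reactions: by size, reaction energies shift by 5.6 kcal/mol in the median and differences change by 0.5 kcal/mol; eight in ten differences change by no more than 1.1 kcal/mol; ranking is possible at B3LYP/def2-SVP for 572 pairs: at B3LYP-D3(BJ)/def2-SVP the ranking comes out the same in 503, opposite in 1, too close to call in 68; this pair is one of the pairs counted for the class.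

For one more pair from the class, estimate the difference at B3LYP-D3(BJ)/def2-SVP by the one at B3LYP/def2-SVP; eight times out of ten the two lie within 1.1 kcal/mol; the ranking is kept in 503 of 572 ranked pairs; single reaction energies are shifted at least twice as much, 5.6 kcal/mol against 0.5 kcal/mol in the median; what is measured is the change of level, not the error of either level.

This pair's own difference changes by 0.8 kcal/mol between the two settings, within the rule's 1.1 kcal/mol; the hydrogen member stays the lower member, at B3LYP/def2-SVP and at B3LYP-D3(BJ)/def2-SVP.

How often such an estimate holds was counted on some computed cases of the class; for further cases it may hold less often.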